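How high is the barrier when this cobalt hydride hands its hydrogen to the bound alkene? We turn to the drawing and read it atom by atom.

`[CoH:3]<-1(<-[C-]#[O+])(<-[C-:5]#[O+])(<-[CH2:2]=[CH:6]1CONC(=O)[C@H](C)N1C(S/C(C1=O)=C\c1ccccc1)=O)<-[P:1](C)(C)c1ccccc1>>[Co:3](<-[C-]#[O+])(<-[P:1](C)(c1ccccc1)C)(<-[C-:5]#[O+])[C@H:6]([CH3:2])CONC([C@H](C)N1C(=O)/C(SC1=O)=C/c1ccccc1)=O`

What happens here is a hydride shift from cobalt to the end carbon of a bound alkene. We find the alkene C2-C6 held side-on by Co3, with H3 bonded directly to the metal. The chain on C6 runs through a methylene, an oxygen and an amide to a five-membered ring of sulfur and nitrogen carrying a benzylidene group. In the starting complex Co3 bears dimethylphenylphosphine and two carbon monoxide ligands. On Co3, P1 starts opposite H3. At the start the alkene is already lined up with the bond from Co3 to H3. Before we write anything on the board, we state our source. The neural network potential OrbMol v2 provided both geometries and energies; OrbMol v2 imitates ωB97M-V/def2-TZVPD; a small network taught at that level on like steps corrected both geometries and energies. All three points were computed with paired spins, as a singlet. One arrangement of the ligands was computed.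

The forecaster saw the structures, the type of step, the method and a remark on the start, and no number. The forecaster reasoned that the strongly donating phosphine made the Co3-H3 bond fairly hydridic, and that H3 would shift readily to the neighbouring alkene, with C2 an open end carbon that took it with little distortion. Placing cobalt on the substituted carbon C6 struck the forecaster as the less favoured direction, as the growing secondary alkyl crowded the carbonyls and the phosphine and the oxygen-bearing methylene beside C6 weakened the metal-carbon bond, and it pushed its barrier up accordingly. It treated the large amide and ring portion as remote, good mainly for weak dispersion contacts. It counted the product as an electron-poor alkyl that lost the alkene donation and gained only a sigma bond, and it let the new carbon-hydrogen bond pay for the lost cobalt-hydrogen bond, with an agostic contact from the new methyl or a nearby oxygen recovering part of the deficit. On that balance it settled on a slightly uphill step. It pictured the saddle point as an agostic structure, with H3 bridging metal and carbon, Co3-H3 stretched only a little and H3 long but clearly bonded to C2.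

Now we open the calculation and take the energies first. The measure is gas-phase electronic energy, from the first minimum. The step takes a climb of 2.3 kcal/mol to the saddle point. A single initial conformer lies behind the barrier. On the barrier the forecaster said 9.5 kcal/mol, which is 7.2 kcal/mol too high. Counted from the start, the final form is 1.8 kcal/mol lower, which leaves 4.1 kcal/mol for the reverse step. The guess of 2.0 kcal/mol for the end minus the start proved 3.8 kcal/mol too high. One barrier of the step, forward or back, lies near the method's error. Zero-point energy is missing from the electronic energies, while a hydrogen moves in this step.

Next we follow the atoms around the metal. C2-H3 forms while Co3-H3 and Co3-C2 turn into an agostic contact. C2-H3 moves from 1.64 Å in the transition structure to 1.21 Å after the step. On C2-H3 at the saddle point the forecaster named 1.65 Å, which is 0.01 Å too long. Co3-H3 stands at 1.49 Å in the transition state, against 1.47 Å before the step and 1.65 Å after the step. The guess of 1.57 Å for Co3-H3 at the saddle turned out 0.08 Å too long. Co3-C2 is 2.17 Å before the step, 2.11 Å at the saddle point and 2.15 Å after the step. We then write down the carbon skeleton and the other ligands. C6-C2 moves from 1.36 Å through 1.40 Å in the transition structure to 1.48 Å. Co3-C6 moves from 2.08 Å in the transition structure to 1.97 Å after the step. At the saddle point Co3-P1 reads 2.19 Å; it is 2.21 Å before the step and 2.15 Å after the step. The angle Co3-H3-C2 measures 85° at the transition state. The drawing omits it, but at the end H3 and C2 are still held by Co3, an agostic contact. Which carbon ends on cobalt was set by the drawing and not found by the calculation.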